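`C[S@@:9](=[O:7])[CH2:2][CH2:5]CC#N`

In the open-chain reactant, sulfur S9 carries a methyl group and oxygen O7 and is bonded to the methylene carbon C2; C2 is bonded to C5, which bears H5 and a methylene carbon that carries the cyano group: `C[S@@:9](=[O:7])[CH2:2][CH2:5]CC#N>>C[S:9][OH:7].N#CC[CH:5]=[CH2:2]`. As drawn, from left to right, this step is a sulfoxide syn elimination. S9 is a stereocentre as drawn in the reactant. C2-S9 breaks, and the chain separates from the sulfur fragment. H5-C5 breaks as well: H5 passes from C5 to O7, and H5-O7 forms. C5-C2 rises to a double bond, with C2 as the terminal carbon of the alkene product. The sulfur-oxygen bond is drawn double in the reactant and single in methanesulfenic acid, the second product, where S9 bears the methyl group and O7 bears the former H5. All barriers rest on electronic energies from B3LYP-D3(BJ)/def2-SVP; as its zero a barrier has the reactant at its lowest located minimum; a solvent model enters by single points alone, on the geometries optimised in the gas phase. This step's barrier is 22.6 kcal/mol in the gas phase and 25.2 kcal/mol in a conductor-like polarizable continuum model of toluene, and the shift is +2.6 kcal/mol. With 106 steps of this class counted, this change of medium moves the barrier by +1.1 kcal/mol in the median; +0.4 kcal/mol to +1.6 kcal/mol covers eight of ten steps; this step, itself counted, lies above that span. As for a further step of this class, add 1.1 kcal/mol to the value in the gas phase, and the result estimates that step's barrier in the conductor-like model of toluene; that estimate has a margin of 0.7 kcal/mol, the farthest that the span runs from its median; the margin is on the shift alone, not on how true the continuum model is; more than half of the median shift is margin here (0.7 kcal/mol of 1.1 kcal/mol): the direction carries to a further step, the size much less so. Carried out on this step, the rule gives 22.6 kcal/mol plus 1.1 kcal/mol, that is 23.7 kcal/mol; the calculation in the conductor-like model of toluene gives 25.2 kcal/mol, and that leaves 1.5 kcal/mol, outside the margin; with nothing added the gap would be 2.6 kcal/mol. The def2-SVP basis is too small for the bonds of oxidised sulfur. With the geometries unchanged, a better level, ωB97M-V/def2-TZVP, gives this step a gas-phase barrier of 35.2 kcal/mol.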